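I start from the bonds that form and break in `Cc1nnc([S@+]([O-])C[C:3](c2ccc(Cl)cc2)=[O:5])s1.[RuH:4]<-1<-2<-3<-4<-5<-6([N](CC[NH2:1]6)S(C)(=O)=O)<-[c]6(C)[cH]1[c]2(C)[cH]3[c]5(C)[cH]64>>Cc1nnc([S@+]([O-])C[C@@H:3](c2ccc(Cl)cc2)[OH:5])s1.[Ru:4]<-1<-2<-3<-4<-56([N](CC[NH:1]6)S(C)(=O)=O)<-[c]6([cH]1[c]2([cH]5[c]3(C)[cH]46)C)C`. In the drawing C3-H4 and O5-H1 form, and Ru4-H4 and N1-H1 break. What happens here is the reduction of a carbonyl group by a ruthenium hydride and the amine bound beside it. I turn to the metal partner, where Ru4 holds H4 and N1 holds H1. The source of both energies and geometries is a neural network potential, OrbMol v2. In the starting complex Ru4 carries mesitylene and a mesylated ethylenediamine. N1 is the amine end of that chelate. In the other partner, C3 is the carbonyl carbon and O5 its oxygen. C3 also bears a chlorophenyl ring and a methylene, and that methylene leads to a sulfoxide on a methylated thiadiazole. The sulfur is a stereocentre, and the drawing fixes it. C3 becomes a stereocentre in the end structure, and the drawing gives it one configuration.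

Now my questions. Do the drawn molecules stay apart or hold together? How do they sit against each other? At the top of the path, how far has each hydrogen travelled? Do both hydrogens travel in a single stretch? What does the climb cost, and where does the path end?

I take the ends first. The two molecules form a single complex at the start and at the end. No bond lengths are given for the start and the end, as too few were checked. In the arrangement computed, the aromatic ring on C3 points away from the ring ligand of Ru4. Then I go to the top of the path. The hydride still bridges metal and carbon at the transition state, nearer to carbon, while the proton is on the move. I check H4 first. At the transition state Ru4-H4 comes to 2.02 Å, and C3-H4 measures 1.17 Å at the saddle point. Now I check H1. At the transition state N1-H1 is 1.17 Å, and O5-H1 is 1.33 Å at the saddle. The angles at these hydrogens come next. The angle Ru4-H4-C3 measures 150° in the transition structure, and the angle N1-H1-O5 measures 168° at the saddle point. I add the carbonyl and the chelate amine. At the saddle point O5-C3 stands at 1.35 Å, and Ru4-N1 is 2.08 Å at the saddle. Now I return to the single stretch. A stop on the way, at an ion pair in which only the hydride has moved, is not ruled out by this method, and it would mean a second saddle point.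

Now the energies. OrbMol v2 imitates ωB97M-V/def2-TZVPD, and a small network trained at this level on like steps corrected its electronic energies. The electronic energies contain no zero-point energy, and a hydrogen moves in this step. Barriers are counted from the first minimum, as gas-phase electronic energy. The step costs a barrier that comes to 14.5 kcal/mol. The barrier starts from a single conformer and arrangement of the partners, and a lower one is not ruled out. The second minimum sits 1.4 kcal/mol above the first. I also note a return barrier of 13.1 kcal/mol.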